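The dipole partner `COC(=O)[C:3]#[N+:9][N-:1]C` is a short chain of three heavy atoms. C3 carries a methyl ester group and is drawn with a triple bond to N9. N9 bears the formal positive charge and has no substituent of its own. N1, at the far end of the chain, bears the formal negative charge and a methyl group. The second partner, `C1CC1[C:8]#[CH:4]`, is a terminal alkyne: C8 carries a cyclopropyl group and C4 carries a hydrogen atom. The drawn product is `COC(=O)[c:3]1[n:9][n:1](C)[c:8](C2CC2)[cH:4]1`.

As drawn, from left to right, this step is a 1,3-dipolar cycloaddition of a nitrile imine to an alkyne.

Reading the labels across the two sides gives the new connections. C3-C4 forms and joins the ester-bearing carbon to the hydrogen-bearing alkyne carbon. N1-C8 forms and joins the methyl-bearing nitrogen to the cyclopropyl-bearing carbon. The chain C3, N9, N1 brings three atoms and the pair C8, C4 brings two. The drawn product carries a ring of five atoms. N9 gains no new partner and stays between C3 and N1. C3-N9 and C4-C8 are drawn as triple bonds on the left and stand as ring bonds on the right.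

Along the path, energies are given in electronic energy at B3LYP-D3(BJ)/def2-SVP in the gas phase and a barrier is counted from the complex of the two partners, unless something else is named. For the bonds, by bond order is meant the Wiberg bond order in the IAO basis, by charge the IAO charge.

The atoms to look at are C3 with C4 and N1 with C8. In the calculation, once 2% of the stretch of the path in which the bonds change lies behind, the electronic energy at B3LYP-D3(BJ)/def2-SVP in the gas phase has come to 7.0 kcal/mol above the complex of the two partners; C3-C4 measures 2.49 Å (bond order 0.10), N1-C8 measures 2.76 Å (0.05).

How high is the barrier? The calculation gives an 8.5 kcal/mol barrier in electronic energy above the complex of the two partners at B3LYP-D3(BJ)/def2-SVP in the gas phase. Beside it stands an 11.6 kcal/mol barrier in electronic energy above the complex of the two partners at ωB97M-V/def2-TZVP//B3LYP-D3(BJ)/def2-SVP in the gas phase.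

Where does the transition state lie? The transition state comes at 15% of the stretch of the path in which the bonds change. At the transition state the two forming bonds stand, on average, at 13% of their change in bond order; under 40% counts as early and over 60% as late, so it is early; the per cent of the stretch measures something else, the place on the way.

Do C3-C4 and N1-C8 change together or one after the other? Along the path N1-C8 lags behind C3-C4. C3-C4 is half changed at 35% of the stretch of the path in which the bonds change, and N1-C8 is half changed at 63% of that stretch. The path has a single stage.

The pairs to look at next are again C3 with C4 and N1 with C8. On this stretch of the path, once 51% of the stretch of the path in which the bonds change lies behind, the electronic energy at B3LYP-D3(BJ)/def2-SVP in the gas phase has come to 19.7 kcal/mol below the complex of the two partners; C3-C4 measures 1.60 Å (bond order 0.97), N1-C8 measures 2.34 Å (0.46).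

At 51% of that stretch the path is not yet at its end: the energy there lies 88.6 kcal/mol above the minimum at the product end of the path. The calculation gives a reaction energy that comes to -108.3 kcal/mol in electronic energy between the minima at the two ends of the path at B3LYP-D3(BJ)/def2-SVP in the gas phase.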